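A boronic ester and an aldehyde carrying a methyl group are what sit at the reacting atoms in `C1CO[B:9]([CH2:8][C:2]#[CH:6])O1.C[CH:3]=[O:4]>>C[C@H:3]([CH:6]=[C:2]=[CH2:8])[O:4][B:9]1OCCO1`. As drawn, from left to right, this step is a propargylboration of an aldehyde, in which the far end of the triple bond takes the carbonyl carbon over a ring of six. The left-hand partner, `[CH:6]#[C:2][CH2:8][B:9]1OCCO1`, is a boronic ester of ethylene glycol. Its boron, B9, stands in a ring of five atoms with the two glycol oxygens, and its remaining bond goes to the methylene carbon C8. C8 is joined to C2, one end of the triple bond; the other end, C6, is a terminal carbon bearing one hydrogen. The other partner, `C[CH:3]=[O:4]`, is acetaldehyde: C3 is the carbonyl carbon, with a methyl group and a hydrogen on it, and O4 is its oxygen. The product, `[CH2:8]=[C:2]=[CH:6][C@@H:3](C)[O:4][B:9]1OCCO1`, is one molecule, a borate ester with an allene in it. Two bonds are new there: C6-C3 forms between the alkyne end and the carbonyl carbon, and B9-O4 forms between boron and the carbonyl oxygen. C8-B9 breaks, and C8 is the methylene end of the allene in the product. C2-C8 rises to a double bond. C6-C2, the triple bond of the alkyne, is a double bond in the product. O4-C3 drops to a single bond. C3 is drawn with a defined configuration on the product side.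

In this class two molecules become one; the geometries, the harmonic frequencies and the energies all come from one level, B3LYP-D3(BJ)/def2-SVP in the gas phase; each reaction energy is the difference between the separate, relaxed molecules of the two sides: what the product side has, less what the reactant side has. For this step the calculation gives a reaction energy of -45.6 kcal/mol in electronic energy and of -41.8 kcal/mol with zero-point energy: its correction is +3.8 kcal/mol. Zero-point energy is what vibrations hold even at absolute zero; one molecule made from two has more vibrations than the two had together. Over all 22,029 computed steps in which two molecules become one, whatever their class, none larger than 28 non-hydrogen atoms, the corrections have their median at +4.5 kcal/mol; +3.4 kcal/mol to +5.6 kcal/mol holds four in five; for a similar step of a class not counted here: add 4.5 kcal/mol to its electronic reaction energy; margin 1.1 kcal/mol. That count is mostly of cycloadditions, though, and a whole class of any kind can lie outside its margin. The 34 steps counted for this class have their median correction at +3.6 kcal/mol, and four in five of the corrections lie between +3.1 kcal/mol and +4.2 kcal/mol; the step told here stands inside that range. On a further step of the class the estimate of the reaction energy with zero-point energy is its electronic reaction energy plus 3.6 kcal/mol, give or take 0.6 kcal/mol (how far that range reaches from its median); what the margin covers is the correction's spread, not the error of a reaction energy. For this step the coarser estimate is -41.1 kcal/mol, the computed value -41.8 kcal/mol: 0.7 kcal/mol away, inside the coarser rule's margin of 1.1 kcal/mol. The class's rule yields -45.6 kcal/mol plus 3.6 kcal/mol, that is -42.0 kcal/mol, and leaves 0.2 kcal/mol to the computed -41.8 kcal/mol: inside the class's margin of 0.6 kcal/mol; of the two the class's rule lands nearer.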